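In `FC(F)(F)[C:3](/[CH:10]=[CH:2]\[CH:6]=[CH:11]/[CH3:8])=[CH:4]\Cl>>FC(F)(F)/[C:3](=[CH:10]/[CH:2]=[CH:6]\[CH:11]=[CH2:8])[CH2:4]Cl` two bonds have to be dealt with: H8-C4 forms and H8-C8 breaks. As drawn, from left to right, this step is a [1,7]-sigmatropic hydrogen shift.

The reactant is an open chain of seven carbon atoms, running C4, C3, C10, C2, C6, C11, C8, with three double bonds in alternation with two single bonds. The double bonds are C3-C4, C10-C2 and C11-C6; the single bonds between them are C10-C3 and C6-C2. The two atoms that take part in the new and the broken bond, C4 and C8, are the two ends of this chain, six bonds apart along the carbon skeleton. C8 is a methyl carbon: it bears H8 and two further hydrogens, and its one carbon neighbour is C11. C4 bears one hydrogen and a chlorine atom. C3 bears the trifluoromethyl group, and C10, C2, C6 and C11 bear one hydrogen each. The double bonds C10-C2 and C11-C6 are both drawn cis, with the chain continuing on the same side of each, and on C4 the chlorine is drawn trans to C10.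

Along the chain, C3-C4, C2-C10 and C11-C6 each drop to a single bond, while C8-C11, C6-C2 and C10-C3 each rise to a double bond. No bond to chlorine or to the trifluoromethyl group changes. In the product C8 is a methylene end bearing two hydrogens, and C4 is the carbon of a chloromethyl group, bearing the former H8, its own hydrogen and the chlorine.

B3LYP-D3(BJ)/def2-SVP, gas phase, for energies, geometries and harmonic frequencies alike; in this class one molecule passes through the saddle point, and both barriers count from the reactant at its lowest located minimum. Added here is the change in zero-point energy, the energy that a molecule's vibrations keep even at absolute zero. This reaction's barrier: 19.8 kcal/mol in electronic energy, 17.6 kcal/mol with zero-point energy; the correction is -2.2 kcal/mol. In the 333 reactions counted for this class the median correction is -2.6 kcal/mol, four in five from -3.0 kcal/mol to -2.2 kcal/mol. A margin of 0.4 kcal/mol around the electronic barrier less 2.6 kcal/mol took in at least four in five of these reactions: keep it for a further reaction. Here: 17.2 kcal/mol with the median correction, 17.6 kcal/mol by the calculation: 0.4 kcal/mol apart, inside the margin. On the same geometries the more reliable ωB97M-V/def2-TZVP gives this step an electronic barrier of 26.9 kcal/mol.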